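Take the structures as drawn: `C[C:9]([O:7][C@@H:8](c1ccc([N+](=O)[O-])cc1)[CH:5]=[CH2:6])=[CH2:2]>>C[C:9](=[O:7])[CH2:2][CH2:6]/[CH:5]=[CH:8]/c1ccc([N+](=O)[O-])cc1`. On the left, O7 joins C9 to C8. C9 carries a methyl group and is double-bonded to C2, a methylene end. C8 carries a hydrogen, a benzene ring with a nitro group at the position opposite, and a vinyl group made of C5 and C6, with C6 as its methylene end. On the right, C2 and C6 are joined, and the ring with the nitro group stands on the new double bond at C8. C2-C6 forms and O7-C8 breaks. C9-O7 rises to a double bond, as does C8-C5, while C2-C9 and C5-C6 each drop to a single bond. As drawn, from left to right, this step is a Claisen-type [3,3]-sigmatropic rearrangement of an allyl vinyl or allyl aryl ether, sulfide or amine.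

The saddle point and the minima on both sides were optimised at B3LYP-D3(BJ)/def2-SVP in the gas phase, and every other level here is a single point on those geometries. At the saddle point the reacting atoms form a ring of six atoms, in a boat shape. How high is the barrier to this step? How far does that number differ from level to level for this one saddle point? What does the reaction energy come to at each level?

The setting, unless another is named: electronic energy, B3LYP-D3(BJ)/def2-SVP, the gas phase, with a barrier measured from the reactant at its lowest located minimum. A change of basis set alone comes first: in electronic energy in the gas phase, the change from B3LYP-D3(BJ)/def2-SVP to B3LYP-D3(BJ)/6-31G(d)//B3LYP-D3(BJ)/def2-SVP moves the barrier, counted from the reactant at its lowest located minimum, by 1.0 kcal/mol: the two values count as about the same. Next is a change of both functional and basis set: in electronic energy in the gas phase, the change from B3LYP-D3(BJ)/def2-SVP to PBE0-D3(BJ)/def2-TZVP//B3LYP-D3(BJ)/def2-SVP raises the barrier, counted from the reactant at its lowest located minimum, by 2.5 kcal/mol. Another change of both gives this: in electronic energy in the gas phase, the change from B3LYP-D3(BJ)/def2-SVP to M06-2X/def2-TZVP//B3LYP-D3(BJ)/def2-SVP raises the barrier, counted from the reactant at its lowest located minimum, by 8.8 kcal/mol. With a change of functional alone, in electronic energy in the gas phase, the change from B3LYP-D3(BJ)/def2-SVP to ωB97X-D/def2-SVP//B3LYP-D3(BJ)/def2-SVP raises the barrier, counted from the reactant at its lowest located minimum, by 8.5 kcal/mol. For the final change of both, in electronic energy in the gas phase, the change from B3LYP-D3(BJ)/def2-SVP to ωB97X-D/6-311+G(d,p)//B3LYP-D3(BJ)/def2-SVP raises the barrier, counted from the reactant at its lowest located minimum, by 6.2 kcal/mol.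

The barriers themselves start from the geometry's own setting, where the step has a barrier of 25.8 kcal/mol in electronic energy above the reactant at its lowest located minimum at B3LYP-D3(BJ)/def2-SVP in the gas phase. Beside it stands a barrier of 24.8 kcal/mol in electronic energy above the reactant at its lowest located minimum at B3LYP-D3(BJ)/6-31G(d)//B3LYP-D3(BJ)/def2-SVP in the gas phase. Then comes a barrier of 28.3 kcal/mol in electronic energy above the reactant at its lowest located minimum at PBE0-D3(BJ)/def2-TZVP//B3LYP-D3(BJ)/def2-SVP in the gas phase. Next the step has a barrier of 34.6 kcal/mol in electronic energy above the reactant at its lowest located minimum at M06-2X/def2-TZVP//B3LYP-D3(BJ)/def2-SVP in the gas phase. The remaining two entries are a barrier of 34.3 kcal/mol in electronic energy above the reactant at its lowest located minimum at ωB97X-D/def2-SVP//B3LYP-D3(BJ)/def2-SVP in the gas phase and a barrier of 32.0 kcal/mol in electronic energy above the reactant at its lowest located minimum at ωB97X-D/6-311+G(d,p)//B3LYP-D3(BJ)/def2-SVP in the gas phase.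

Now the reaction energies, in the same order of levels. The calculation places the step at a reaction energy of -24.7 kcal/mol in electronic energy between the reactant and the product, each at its lowest located minimum at B3LYP-D3(BJ)/def2-SVP in the gas phase, and beside it at a reaction energy of -25.3 kcal/mol in electronic energy between the reactant and the product, each at its lowest located minimum at B3LYP-D3(BJ)/6-31G(d)//B3LYP-D3(BJ)/def2-SVP in the gas phase. Next come a reaction energy of -25.4 kcal/mol in electronic energy between the reactant and the product, each at its lowest located minimum at PBE0-D3(BJ)/def2-TZVP//B3LYP-D3(BJ)/def2-SVP in the gas phase and a reaction energy of -21.6 kcal/mol in electronic energy between the reactant and the product, each at its lowest located minimum at M06-2X/def2-TZVP//B3LYP-D3(BJ)/def2-SVP in the gas phase. The remaining two entries are a reaction energy of -25.4 kcal/mol in electronic energy between the reactant and the product, each at its lowest located minimum at ωB97X-D/def2-SVP//B3LYP-D3(BJ)/def2-SVP in the gas phase and a reaction energy of -25.5 kcal/mol in electronic energy between the reactant and the product, each at its lowest located minimum at ωB97X-D/6-311+G(d,p)//B3LYP-D3(BJ)/def2-SVP in the gas phase.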